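Both reactants, `CO[C:1]1=[C:4](c2ccccn2)[CH2:3][N:5]=[N:6][CH2:2]1` and `CO[C:1]1=[C:4]([N+](=O)[O-])[CH2:3][N:5]=[N:6][CH2:2]1`, are six-membered rings that hold an azo unit of N5 and N6, with a methylene carbon on each nitrogen: C3 on N5 and C2 on N6. The other two ring atoms, C1 and C4, carry the ring double bond, and C1 bears a methoxy group in both. The one change sits on C4: a 2-pyridyl ring in one member, a nitro group in the other. For the 2-pyridyl member the reaction is `CO[C:1]1=[C:4](c2ccccn2)[CH2:3][N:5]=[N:6][CH2:2]1>>CO[C:1]([C:4](c1ccccn1)=[CH2:3])=[CH2:2].[N:5]#[N:6]`. C3-N5 and C2-N6 break, and dinitrogen leaves. C4 is bonded to C3, so the varied group stands next to an atom that loses a bond.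

The forecaster reasoned that the emerging C3-C4 double bond would conjugate with the group on C4. A nitro group was expected to conjugate well with that forming alkene and to lie coplanar with it. The forecaster pictured the 2-pyridyl ring as conjugating more weakly and sitting partly twisted in both reactant and transition state. Methoxy and nitro on one double bond were expected to stabilise the nitro reactant as well. The forecaster judged the gain at the transition state to be the greater effect, and it expected the nitro member to have the lower barrier by a gap it named in advance.

What follows is electronic energy at ωB97M-V/def2-TZVP on geometries from B3LYP-D3(BJ)/def2-SVP in the gas phase wherever nothing else is named, with each barrier counted from the reactant at its lowest located minimum. On the direction of the effect, the blind forecast that the nitro member would have the lower barrier holds: the barrier in electronic energy above the reactant at its lowest located minimum at ωB97M-V/def2-TZVP//B3LYP-D3(BJ)/def2-SVP in the gas phase for the nitro member, 12.5 kcal/mol, is lower than that for the 2-pyridyl member, 13.7 kcal/mol. The blind forecast of 2.0 kcal/mol for the gap by which the nitro member would lie below the other, both barriers taken in electronic energy above the reactant at its lowest located minimum at ωB97M-V/def2-TZVP//B3LYP-D3(BJ)/def2-SVP in the gas phase, came out 0.8 kcal/mol too large, which counts as a hit. In the calculation, the barrier in electronic energy above the reactant at its lowest located minimum at ωB97M-V/def2-TZVP//B3LYP-D3(BJ)/def2-SVP in the gas phase of the nitro member lies 1.2 kcal/mol below that of the 2-pyridyl member.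

The next question concerns the two carbon-nitrogen bonds at the transition state, C3-N5 beside the varied group and C2-N6 on the side of C1. Charges are IAO charges and bond orders are Wiberg bond orders in the IAO basis, at B3LYP-D3(BJ)/def2-SVP. In the optimised saddle point of the 2-pyridyl member, C3-N5 at the transition state of the 2-pyridyl member, 1.70 Å, is shorter than C2-N6, 1.98 Å. For the nitro member, C2-N6 at the transition state of the nitro member, 1.97 Å, is longer than C3-N5, 1.69 Å. Across the pair, the two members are about the same in the C3-N5 distance, the C2-N6 distance, the charge on C3, the charge on C2, the charge on N6 and the charge on N5, all at the transition state. As for the position on the path, the transition state is early in both members.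

Where the step ends, the 2-pyridyl member comes to a reaction energy of -38.1 kcal/mol in electronic energy between the separate, relaxed molecules of the two sides at ωB97M-V/def2-TZVP//B3LYP-D3(BJ)/def2-SVP in the gas phase for the 2-pyridyl member. The nitro member shows a reaction energy of -39.1 kcal/mol in electronic energy between the separate, relaxed molecules of the two sides at ωB97M-V/def2-TZVP//B3LYP-D3(BJ)/def2-SVP in the gas phase for the nitro member. A further pair of barriers stands beside the first: the barrier in electronic energy above the reactant at its lowest located minimum at B3LYP-D3(BJ)/def2-SVP in the gas phase for the 2-pyridyl member, 10.5 kcal/mol, is higher than that for the nitro member, 9.4 kcal/mol.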